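The two paths share their starting structures, `O=C1CC[N+:7](=[CH2:1])[N-:5]1` and `C[Si](C)(C)[C:6]#[CH:8]`. In the first of these, a five-membered ring holds two adjacent nitrogen atoms. N7 carries the formal plus charge and a double bond to the methylene carbon C1, while N5 carries the formal minus charge and is bonded to the carbonyl carbon of the ring. C1, N7 and N5 thus form a chain of three atoms, with C1 and N5 as its ends. The second molecule offers a triple bond between two carbons that are unlike as drawn: C6 bears the trimethylsilyl group and C8 bears a hydrogen. Each of the two chain ends must bond to one alkyne carbon, so two orientations exist, and each gives a distinct product.

The fork is therefore one of connectivity. On the substituted carbon at carbon path, `O=C1CC[N+:7](=[CH2:1])[N-:5]1.C[Si](C)(C)[C:6]#[CH:8]>>C[Si](C)(C)[C:6]1=[CH:8][N:5]2C(=O)CC[N:7]2[CH2:1]1`, the new bonds are C1-C6 and N5-C8. On the substituted carbon at nitrogen path, `O=C1CC[N+:7](=[CH2:1])[N-:5]1.C[Si](C)(C)[C:6]#[CH:8]>>C[Si](C)(C)[C:6]1=[CH:8][CH2:1][N:7]2CCC(=O)[N:5]21`, the new bonds are C1-C8 and N5-C6. On either path C1-N7 drops to a single bond, and C6-C8 stands as a double bond in the drawn product. Each product as drawn holds two five-membered rings that share a nitrogen-nitrogen bond.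

Three questions are open. How far has each new bond come at its saddle point? How high is each barrier? And what do the charges on the four reacting atoms show, path beside path?

The bond orders are of Wiberg's kind, in the IAO basis and the charges are IAO charges, at B3LYP-D3(BJ)/def2-SVP. Begin with the path that joins C6 to C1: C1-C6 has made 32% of its change in bond order at the transition state of the substituted carbon at carbon path, and N5-C8 has made 28% of its change in bond order. At the transition state of the substituted carbon at carbon path, C1-C6 and N5-C8 are about equally far along. The rival path joins C8 to C1: C1-C8 has made 40% of its change in bond order at the transition state of the substituted carbon at nitrogen path, and N5-C6 has made 18% of its change in bond order. At the transition state of the substituted carbon at nitrogen path, N5-C6 is less advanced than C1-C8. Where do these saddle points stand along their paths? The transition state is early in both paths.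

The energies now enter, under one convention: unless the sentence names something else, read every energy as electronic energy at ωB97M-V/def2-TZVP on geometries from B3LYP-D3(BJ)/def2-SVP in the gas phase and every barrier as measured from the separated molecules. How high is each barrier? The barrier in electronic energy above the separated molecules at ωB97M-V/def2-TZVP//B3LYP-D3(BJ)/def2-SVP in the gas phase on the substituted carbon at nitrogen path, 7.7 kcal/mol, and that on the substituted carbon at carbon path, 7.8 kcal/mol, are about the same. Expressed as a gap, the barrier in electronic energy above the separated molecules at ωB97M-V/def2-TZVP//B3LYP-D3(BJ)/def2-SVP in the gas phase of the substituted carbon at carbon path and that of the substituted carbon at nitrogen path lie 0.1 kcal/mol apart, which counts as about the same. For the fork set out above, the substituted carbon at nitrogen path and the substituted carbon at carbon path lie too close to name a winner.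

The charges can be taken one atom at a time, beginning with the methylene carbon. The charge on C1 at the transition state of the substituted carbon at nitrogen path, -0.16 e, and that at the transition state of the substituted carbon at carbon path, -0.16 e, are about the same. The other three reacting atoms on the path that joins C6 to C1 carry a charge of -0.29 e on N5 at the transition state of the substituted carbon at carbon path, a charge of -0.39 e on C6 and a charge of -0.14 e on C8. On the path that joins C8 to C1, the same three atoms carry a charge of -0.31 e on N5 at the transition state of the substituted carbon at nitrogen path, a charge of -0.28 e on C6 and a charge of -0.23 e on C8.

What of the two products, `C[Si](C)(C)C1=CN2C(=O)CCN2C1` and `C[Si](C)(C)C1=CCN2CCC(=O)N12`, which differ in the position of the trimethylsilyl group? The reaction energy in electronic energy between the separate, relaxed molecules of the two sides at ωB97M-V/def2-TZVP//B3LYP-D3(BJ)/def2-SVP in the gas phase on the substituted carbon at carbon path, -53.1 kcal/mol, is higher than that on the substituted carbon at nitrogen path, -55.2 kcal/mol. One further pair of barriers stands beside the pair given above: the barrier in electronic energy above the separated molecules at B3LYP-D3(BJ)/def2-SVP in the gas phase on the substituted carbon at carbon path, 3.6 kcal/mol, is higher than that on the substituted carbon at nitrogen path, 0.8 kcal/mol.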